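Two bonds have to be made in `c1csc([C:6]#[N+:2][O-:4])c1.C[C:3](C(F)(F)F)=[CH2:1]>>C[C@@:3]1(C(F)(F)F)[C:6](c2cccs2)=[N:2][O:4][CH2:1]1`, and we name them C6-C3 and O4-C1. None is drawn as breaking. As drawn, from left to right, this step is a 1,3-dipolar cycloaddition of a nitrile oxide to an alkene.

Let us read the atoms on the board. In the left-hand molecule, C6 carries the thiophene ring and is tied to N2, and N2 is tied to O4. O4 bears the formal negative charge and N2 the positive one. In the other molecule, C3 carries a methyl group and a trifluoromethyl group, and C1 is the methylene end. C3-C1 drops to a single bond. C6-N2 is drawn triple on the left and double on the right. The product holds a five-membered ring made of C3, C6, N2, O4 and C1, with the thiophene ring on C6.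

At the saddle point the reacting atoms form a ring of five atoms. We have that saddle point and the minima on both sides optimised at B3LYP-D3(BJ)/def2-SVP in gas phase, and every other level we bring in is a single point on those geometries. What does each of those levels do to the barrier? Which way does each shift go, and how far? How high does the barrier stand at each level? For the numbers we are about to write down, here the level is B3LYP-D3(BJ)/def2-SVP in the gas phase, energies are told in electronic energy and a barrier is measured from the separated molecules, save where something else is named.

We begin with the level that keeps the name of the functional and swaps the basis set. Set against B3LYP-D3(BJ)/def2-SVP, B3LYP-D3(BJ)/6-31G(d)//B3LYP-D3(BJ)/def2-SVP lowers the barrier, counted from the separated molecules, by 1.9 kcal/mol; both barriers are in electronic energy in the gas phase. Now we hold the basis set and change the functional. Set against B3LYP-D3(BJ)/def2-SVP, PBE0-D3(BJ)/def2-SVP//B3LYP-D3(BJ)/def2-SVP moves the barrier, counted from the separated molecules, by 0.5 kcal/mol: the two values count as about the same; both barriers are in electronic energy in the gas phase. For our third level, functional and basis set both change. Set against B3LYP-D3(BJ)/def2-SVP, ωB97X-D/6-311+G(d,p)//B3LYP-D3(BJ)/def2-SVP raises the barrier, counted from the separated molecules, by 5.4 kcal/mol; both barriers are in electronic energy in the gas phase.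

Now we turn to the barriers themselves, in that same order of levels, with the geometry's own level at the head of the list. Level after level on the same structures (the saddle point and the minima on both sides, from B3LYP-D3(BJ)/def2-SVP), the barrier in electronic energy above the separated molecules in the gas phase reads 9.6 kcal/mol at B3LYP-D3(BJ)/def2-SVP, 7.7 kcal/mol at B3LYP-D3(BJ)/6-31G(d), 10.1 kcal/mol at PBE0-D3(BJ)/def2-SVP and 15.0 kcal/mol at ωB97X-D/6-311+G(d,p).

That leaves the two ends of the path, the separated molecules on the left and the ring product on the right. What does the calculation give for the step as a whole? We start with a reaction energy that comes to -40.9 kcal/mol between the separate, relaxed molecules of the two sides, in electronic energy at B3LYP-D3(BJ)/def2-SVP in the gas phase. Next on the board comes a reaction energy that comes to -45.1 kcal/mol between the separate, relaxed molecules of the two sides, in electronic energy at B3LYP-D3(BJ)/6-31G(d)//B3LYP-D3(BJ)/def2-SVP in the gas phase. Beside it we write a reaction energy that comes to -47.4 kcal/mol between the separate, relaxed molecules of the two sides, in electronic energy at PBE0-D3(BJ)/def2-SVP//B3LYP-D3(BJ)/def2-SVP in the gas phase. The list closes with a reaction energy that comes to -43.9 kcal/mol between the separate, relaxed molecules of the two sides, in electronic energy at ωB97X-D/6-311+G(d,p)//B3LYP-D3(BJ)/def2-SVP in the gas phase.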